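A: Start at the reactant, `CC(C)C[C:8](=O)[O:4][C-:2]=[NH2+:5]`, with every bond still as drawn. An isobutyl chain ends at the carbonyl carbon C8. C8 is tied through the ester oxygen O4 to C2, and C2 carries a formal negative charge next to the positively charged N5.

B: And the product?

A: `CC(C)C[C:8](=O)[C:2](=[O:4])[NH2:5]`. The acyl carbon has moved from oxygen to carbon. C2-C8 forms and C8-O4 breaks. As drawn, C2-O4 rises to a double bond and C2-N5 drops to a single bond, which leaves an amide group beside a ketone.

B: So C8 travels from O4 to the atom next door. Which atoms take part in the shift?

A: C2, O4 and C8, a ring of three atoms at the transition state. C2 and O4 stay bonded throughout; C8 changes partner.

B: Then my questions are these. Where along the path does the transition state lie? How high is it? And how do the new bond and the breaking bond stand at given points on the way?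

A: Two conventions come ahead of any value. For the bonds, by bond order is meant the Wiberg bond order in the IAO basis, by charge the IAO charge. For the energies, the level is B3LYP-D3(BJ)/def2-SVP in the gas phase and the energies are given in electronic energy, unless something else is named; a barrier is counted from the minimum at the reactant end of the path.

B: Fine. Take a point on the way up and look at the distance from C2 to C8, and at the ester link from C8 to O4.

A: The calculation gives that at 26% of the stretch of the path in which the bonds change the electronic energy at B3LYP-D3(BJ)/def2-SVP in the gas phase is 10.3 kcal/mol above the minimum at the reactant end of the path, with C2-C8 at 2.08 Å (bond order 0.10), C8-O4 at 1.45 Å (0.82).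

B: Now the top. Where is it?

A: According to the calculation, the transition state lies at 56% of the stretch of the path in which the bonds change. Also, judged by how far the bond changes have come, the transition state is central.

B: Any intermediate or second act?

A: The calculation finds that the path runs in one stage.

B: And the progress of each bond, taken separately?

A: For the new bond, C2-C8 reaches half of its change at 54% of the stretch of the path in which the bonds change. For the old one, C8-O4 reaches half of its change at 61% of that stretch.

B: I will leave those two statements as they stand. Go past the top. The things to look at are the same two contacts of C8, one to carbon and one to oxygen.

A: On the product side the calculation gives that at 76% of the stretch of the path in which the bonds change the electronic energy at B3LYP-D3(BJ)/def2-SVP in the gas phase is 10.4 kcal/mol above the minimum at the reactant end of the path, with C2-C8 at 1.65 Å (bond order 0.76), C8-O4 at 1.81 Å (0.30).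

B: That leaves the height. What does the path's own level give for the climb?

A: The calculation gives a barrier in electronic energy above the minimum at the reactant end of the path at B3LYP-D3(BJ)/def2-SVP in the gas phase that comes to 19.2 kcal/mol.

B: And with the energy taken again on the same geometries by the second method?

A: That calculation gives a barrier in electronic energy above the minimum at the reactant end of the path at ωB97M-V/def2-TZVP//B3LYP-D3(BJ)/def2-SVP in the gas phase that comes to 20.9 kcal/mol.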